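Here is the drawing, with labels on the atoms that take part: `CC(=O)OCc1cc[c:5](-[c:6]2[n:8][o:1][c:2](=O)[o:3]2)cn1>>CC(=O)OCc1cc[c:5]([N:8]=[C:6]=[O:3])cn1.O=[C:2]=[O:1]`. Start with what sits on the reacting atoms. C5 is a carbon of a pyridine ring and carries C6 as its one substituent. Both ring neighbours of C5 bear hydrogen, and one of them lies between C5 and the ring nitrogen. Para to C5, on the carbon next to the ring nitrogen, a methylene carries an acetate ester. The second ring of the starting molecule has five members: two oxygens, one nitrogen and two carbons. In that ring C6 is double-bonded to N8 and single-bonded to O3, N8 is joined to O1, and O1 and O3 both sit on C2, which also bears a carbonyl oxygen outside the ring.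

In the reaction C5-C6 breaks and C5-N8 forms, which puts the nitrogen straight onto the pyridine ring. N8-O1 breaks and C2-O3 breaks, opening the ring in two places. C2 departs with O1 and its carbonyl oxygen as carbon dioxide, and O1-C2 rises to a double bond. C6-O3 rises to a double bond as well, and C5 now bears an isocyanate group through N8.

50 reactions that we have computed ourselves make up a card (the numbers of one class's reactions, counted together) of this reaction's class: each is, as drawn, a loss of carbon dioxide from a dioxazolone to an isocyanate (the Lossen type); they all start from a 1,4,2-dioxazol-5-one whose position 3 bears a pyridin-3-yl ring with a group at its own position 6. The level is ωB97M-V/def2-TZVP//B3LYP-D3(BJ)/def2-SVP in the gas phase, the energies are electronic, and a barrier counts from the minimum at the reactant end of the path. On the card the middle eight tenths of the barriers run from 44.1 kcal/mol to 45.0 kcal/mol, around a median of 44.5 kcal/mol. With each member left out in turn, the median of the others misses its barrier by 0.3 kcal/mol on the mean and comes within two kcal/mol for 100% of them. Left out in its turn, this reaction is given 44.5 kcal/mol. 44.5 kcal/mol is the barrier from this reaction's own calculation. That lies inside the span of the card's middle eight tenths. Estimate and calculation agree to the tenth, where the card's mean error is 0.3 kcal/mol. At the saddle point, C5-N8: between 2.13 Å and 2.16 Å in eight of ten of the card's reactions, 2.15 Å by the card's estimate, 2.15 Å in the calculation; C5-C6: between 1.52 Å and 1.53 Å in eight of ten of the card's reactions, 1.52 Å by the card's estimate, 1.52 Å in the calculation; N8-O1: between 1.91 Å and 1.95 Å in eight of ten of the card's reactions, 1.93 Å by the card's estimate, 1.93 Å in the calculation; C2-O3: between 2.06 Å and 2.20 Å in eight of ten of the card's reactions, 2.13 Å by the card's estimate, 2.15 Å in the calculation.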